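How does the step `COC(=O)[C:2]1=[C:3](OC(C)=O)[CH2:6][S:5](=O)(=O)[CH2:7]1>>COC(=O)[C:2]([C:3](OC(C)=O)=[CH2:6])=[CH2:7].O=[S:5]=O` run, and how high is its barrier?

Let us read the drawing before anything else. The reactant is a five-membered ring. C3 carries the acetoxy group and C2 carries the methyl ester group, and these two carbons share the ring double bond. C6 stands next to C3 and C7 stands next to C2. Each of these two methylene carbons is bonded to S5, which also carries two oxygens.

The step drawn here, read from left to right, is a cheletropic loss of sulfur dioxide from a 3-sulfolene to a diene.

Two bonds break, C6-S5 and C7-S5. On the right of the drawing, C3-C2 drops to a single bond, while C6-C3 and C2-C7 rise to double bonds.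

Now, what might one expect from these structures alone? The forecaster reasoned that a single transition state would carry the ring to the diene, with no intermediate on the way. It argued that loosening C7-S5 would spread positive character over C7, C2 and C3, where the acetoxy oxygen could stabilize it. Loosening C6-S5 would put that character on C6 and C2 beside the ester group, and the forecaster thought this the poorer route. It concluded that C7-S5 should run ahead of C6-S5. The forecaster reasoned that both bonds to sulfur would have to stretch before the diene conjugation paid back. It expected the two substituents to trim that cost a little. The forecaster also expected a small electronic energy change, so the transition state should sit near the middle of the path.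

With those ideas in hand, we can walk along the path from the reactant end. Barriers are counted from the minimum at the reactant end of the path; unless something else is named they are given in electronic energy, in the gas phase, at B3LYP-D3(BJ)/def2-SVP. Bond orders are Wiberg bond orders in the IAO basis and charges are IAO charges.

The atoms to watch are S5, C6 and C7, and in the calculation at 2% of the stretch of the path in which the bonds change the electronic energy at B3LYP-D3(BJ)/def2-SVP in the gas phase is 5.6 kcal/mol above the minimum at the reactant end of the path, with C6-S5 at 1.88 Å (bond order 0.69), C7-S5 at 1.87 Å (0.71).

Do C6-S5 and C7-S5 change one after the other, or side by side? C6-S5 is half changed at 43% of the stretch of the path in which the bonds change, and C7-S5 is half changed at 46% of that stretch. C6-S5 and C7-S5 are about equally far along at the transition state. On the sequence of the two bonds, the blind forecast that C7-S5 would change before C6-S5 along the path stays open: the calculation does not settle it. The forecast that the path would run in one stage holds: along the path the bonds change in one stage.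

Where does the transition state lie? The transition state comes at 49% of the stretch of the path in which the bonds change. The blind forecast that the transition state would be central holds: judged by how far the bond changes have come, the transition state is central.

How high is the climb to it? The calculation gives a barrier of 21.8 kcal/mol in electronic energy above the minimum at the reactant end of the path at B3LYP-D3(BJ)/def2-SVP in the gas phase. Beside it stands a barrier of 35.7 kcal/mol in electronic energy above the minimum at the reactant end of the path at ωB97M-V/def2-TZVP//B3LYP-D3(BJ)/def2-SVP in the gas phase. As for the height of the climb, the blind forecast of 32.0 kcal/mol for the barrier in electronic energy above the minimum at the reactant end of the path at B3LYP-D3(BJ)/def2-SVP in the gas phase was 10.2 kcal/mol too high.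

Look once more at S5, C6 and C7 at that saddle point: at 49% of the stretch of the path in which the bonds change the electronic energy at B3LYP-D3(BJ)/def2-SVP in the gas phase is 21.8 kcal/mol above the minimum at the reactant end of the path, with C6-S5 at 2.36 Å (bond order 0.32), C7-S5 at 2.32 Å (0.34). The point at 49% of that stretch is not the path's end: its energy stands 18.7 kcal/mol above the minimum at the product end of the path. The step has a reaction energy in electronic energy between the minima at the two ends of the path at B3LYP-D3(BJ)/def2-SVP in the gas phase that comes to 3.1 kcal/mol. The def2-SVP basis is too small for the bonds of oxidised sulfur. B3LYP-D3(BJ)/def2-SVP puts this step's reaction energy too low: on the same geometries ωB97M-V/def2-TZVP gives +15.2 kcal/mol.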